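Here is the step we take apart today, and I want you to read it from the left: `COC(=O)[c:9]1[n:11][n:5][cH:4][n:2][n:3]1.Br[C:7]#[CH:6]>>COC(=O)[C@:9]12[N:11]=[N:5][C@H:4]([N:2]=[N:3]1)[C:7](Br)=[CH:6]2`. The forecaster pictured the ring as an electron-poor diene and the alkyne as the two-carbon partner that would add across it. As drawn, from left to right, this step is a Diels-Alder reaction of an azine with an alkyne. Partner A is `COC(=O)[c:9]1[n:11][n:5][cH:4][n:2][n:3]1`, which bears N2, N3, C4, N5, C9 and N11, and partner B is `[CH:6]#[C:7]Br`, which bears C6 and C7.

What can you read off the drawing? The ring of partner A has six atoms. C9 carries the ester group and C4 a hydrogen, while C7 carries the bromine and C6 a hydrogen. Two bonds form, C9-C6 and C4-C7, so the flat ring of the drawing turns into a bridged bicycle. In the product N11-N5 and N3-N2 are drawn as double bonds, C9-N11, C9-N3, N5-C4 and N2-C4 as single bonds, and C6-C7 as a double bond.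

Which end should meet which? The forecaster reasoned that the ester group would pull electron density from the ring, and so mistook C9 for the more electrophilic end, which with the ester on C9 is the far carbon, C4. It reasoned that the bromine on C7 would push lone-pair density onto C6 and that C6 would be the more nucleophilic alkyne carbon. The forecaster concluded that C9 and C6 would be the best electronic match. It expected C9-C6 to be the more advanced bond at the transition state. It expected C4-C7 to trail because C4, on that mistaken view of the ester, would be the less activated ring carbon and C7 the less nucleophilic one.

And how high should the climb be? The forecaster reasoned that a ring with an acceptor group should react readily with alkynes but that this alkyne should be only weakly activated. The forecaster judged the barrier from that balance.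

What about the look of the transition state? The forecaster reasoned that the step should be strongly exothermic and that the forming bonds should still be long at the transition state. The forecaster concluded that the transition state should be early.

Now you can open the calculation. Take the frontier orbitals of the two partners. The gap from the HOMO of partner B to the LUMO of partner A at B3LYP-D3(BJ)/def2-SVP, 4.1 eV, is smaller than the gap from the HOMO of partner A to the LUMO of partner B at B3LYP-D3(BJ)/def2-SVP, 6.8 eV.

How high is the climb, then? Here the level is ωB97M-V/def2-TZVP//B3LYP-D3(BJ)/def2-SVP in the gas phase, energies are told in electronic energy and a barrier is measured from the separated molecules, save where something else is named. The calculation gives a barrier of 16.1 kcal/mol at ωB97M-V/def2-TZVP//B3LYP-D3(BJ)/def2-SVP in the gas phase, in electronic energy, above the separated molecules. The blind forecast of 22.0 kcal/mol for the barrier in electronic energy above the separated molecules at ωB97M-V/def2-TZVP//B3LYP-D3(BJ)/def2-SVP in the gas phase came out 5.9 kcal/mol too high. And where does the path end? The step closes with a reaction energy of -48.7 kcal/mol at ωB97M-V/def2-TZVP//B3LYP-D3(BJ)/def2-SVP in the gas phase, in electronic energy, between the separate, relaxed molecules of the two sides.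

Go back to the saddle point itself, which has a single imaginary frequency of 453i cm-1. Along the path the bonds change in one stage, and along the path C9-C6 and C4-C7 change together. What distances do you find there? The optimised structure has C9-C6 measuring 2.17 Å at the transition state. The forecast of 2.20 Å for C9-C6 came out 0.03 Å too long, which counts as a hit. The other forming bond has C4-C7 measuring 2.24 Å. The forecast of 2.45 Å for C4-C7 came out 0.21 Å too long. For scale, the finished bonds are C9-C6 measuring 1.48 Å at the product end of the path and C4-C7 measuring 1.49 Å.

Distances are one ruler, and you want a second one. By bond order is meant the Wiberg bond order in the IAO basis, by charge the IAO charge, at B3LYP-D3(BJ)/def2-SVP. The two nitrogen-nitrogen bonds of the ring show an N3-N2 bond order of 1.58 at the transition state and an N11-N5 bond order of 1.58. The alkyne link has a C6-C7 bond order of 2.47. Charge crosses between the partners too: partner B has given up 0.08 e of charge at the transition state, and partner A has taken up 0.08 e of charge at the transition state.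

How far have the new bonds come? The bond order of C9-C6 at the transition state, 0.31, and that of C4-C7, 0.29, are about the same. C9-C6 has covered 30% of the way to its product bond order at the transition state, and C4-C7 has covered 28% of the way to its product bond order. The two forming bonds have made 29% of their change in bond order on average. The blind forecast that the transition state would be early holds: the transition state is early.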